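The question is which bonds change in the step `O[CH:2]=[CH2:3].N[CH2:7][CH:5]=O>>N[CH2:7][CH:2](O)[CH2:3][CH:5]=O`, and how high its barrier is. A hydroxyl group sits on C2 of vinyl alcohol, and C2, which also bears one hydrogen, is joined by a double bond to C3, a methylene end with two hydrogens. In aminoacetaldehyde, C7 is a methylene carbon bearing the amino group, and C5 is the aldehyde carbon, with its doubly bonded oxygen and one hydrogen. A single bond joins C7 to C5. Each molecule has two carbons, and each is an open chain. A class means here the same pattern of bonds that form, break or change their order, between the same elements; its members are steps of two public data sets, computed anew. Read against the drawn product, the step joins the two molecules into one. Two bonds form, C2-C7 and C3-C5. One bond breaks, C7-C5. C2-C3 drops to a single bond. All four reacting atoms are carbon, and every bond that changes is a carbon-carbon bond. No bond to hydrogen, oxygen or nitrogen stands among them, and the carbon-oxygen double bond of the aldehyde group is drawn the same on both sides. At the saddle point, C2, C3, C5 and C7 form a ring of four atoms. The product is an open chain of four carbons in the order C7, C2, C3, C5. In it, C7 bears the amino group and two hydrogens, C2 bears the hydroxyl group and one hydrogen, C3 bears two hydrogens, and C5 bears the aldehyde oxygen and one hydrogen. On geometries from B3LYP-D3(BJ)/def2-SVP throughout: electronic energies in the gas phase, with barriers from the separated molecules. The barrier of this step: 58.8 kcal/mol at B3LYP/def2-SVP; 53.5 kcal/mol at B3LYP-D3(BJ)/def2-SVP; the move, -5.3 kcal/mol. In its class, 189 steps computed alike, the same change comes to -7.1 kcal/mol in the median and to between -8.6 kcal/mol and -5.6 kcal/mol in eight of ten: this step lies over the upper end of that span. Add the class's median to a barrier at B3LYP/def2-SVP: in eight of ten or more of these steps the sum lay within 1.5 kcal/mol of the barrier at B3LYP-D3(BJ)/def2-SVP; on a next step of the class allow for as much. For this step the sum did not come within the allowance: 51.7 kcal/mol, 1.8 kcal/mol from its barrier at B3LYP-D3(BJ)/def2-SVP; taken as it is, the barrier at B3LYP/def2-SVP misses that at B3LYP-D3(BJ)/def2-SVP by 5.3 kcal/mol; this step is one of the 189 steps counted.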